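Which bonds change in the step `C[C:7]([CH3:5])=[CH:6]/[CH:4]=[N:2]/c1ccoc1>>C[C:7](=[CH2:5])/[CH:6]=[CH:4]\[NH:2]c1ccoc1`, and what barrier does the calculation give for it?

The reactant `C[C:7]([CH3:5])=[CH:6]/[CH:4]=[N:2]/c1ccoc1` is an imine with a carbon-carbon double bond next to its carbon-nitrogen double bond. N2 bears the furan ring, joined through a ring carbon that is not bonded to the ring oxygen, and it carries no hydrogen. C4 and C6 each bear one hydrogen. C7 bears two methyl groups: one is unlabelled, and the other is C5, which carries the migrating H5.

The step drawn here, read from left to right, is a [1,5] sigmatropic shift of hydrogen from a methyl group, cis to the imine carbon and facing the lone pair of nitrogen, to the nitrogen of a 1-azadiene, giving a dienamine.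

The C5-H5 bond breaks and the N2-H5 bond forms. C5-C7 rises to a double bond, C7-C6 drops to a single bond, C6-C4 rises to a double bond and C4-N2 drops to a single bond. In the product `[CH2:5]=[C:7](C)/[CH:6]=[CH:4]\[NH:2]c1ccoc1`, C5 is a methylene end bearing two hydrogens, and N2 is an amine nitrogen bearing the former H5, C4 and the furan ring.

Barriers from the reactant at its lowest located minimum, in electronic energy, in the gas phase, on geometries optimised at B3LYP-D3(BJ)/def2-SVP.

At M06-2X/def2-TZVP this step's barrier is 29.7 kcal/mol, at ωB97M-V/def2-TZVP 29.9 kcal/mol: a move by +0.2 kcal/mol.

Among the 193 steps of its class computed alike the median move is +0.5 kcal/mol; between +0.2 kcal/mol and +0.8 kcal/mol lie eight of ten: this step lies at the lower edge of that span.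

Take the barrier at M06-2X/def2-TZVP of a next step computed alike and add the median of its class; the barrier at ωB97M-V/def2-TZVP should lie within 0.3 kcal/mol of that: of the steps counted, eight of ten or more bear that out.

If nothing is added, this step's barrier at M06-2X/def2-TZVP is 0.2 kcal/mol off the one at ωB97M-V/def2-TZVP; the median puts the sum at 30.2 kcal/mol, a distance of 0.3 kcal/mol: within the allowance; here the barrier at M06-2X/def2-TZVP taken as it is lies nearer than the sum.

The 193 steps counted include this step.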